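Begin with the groups on and next to the reacting atoms in this step, as drawn: `C[C:5](=[O:3])[CH:8]=[C:2]=[O:1].FC(F)(F)[C:9](C(F)(F)F)=[O:10]>>C[C:5]1=[CH:8][C:2](=[O:1])[O:10][C:9](C(F)(F)F)(C(F)(F)F)[O:3]1`. As drawn, from left to right, this step is a [4+2] cycloaddition of an alpha-oxoketene with a carbonyl compound to a 1,3-dioxin-4-one.

What do you see on the left? The ketene `C[C:5](=[O:3])[CH:8]=[C:2]=[O:1]` has a methyl group on C5, and C5 is double-bonded to O3. A single bond joins C5 to C8, a carbon that bears one hydrogen. C8 is double-bonded to C2, and C2 is double-bonded to O1. And its partner? In `FC(F)(F)[C:9](C(F)(F)F)=[O:10]`, C9 carries two trifluoromethyl groups and is double-bonded to O10.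

Which atoms of the ketene take part in new bonds? They are O3 and C2, the two ends of the chain O3, C5, C8, C2. In the partner, the atoms are C9 and O10, the two ends of one double bond.

Now look at the right side. The product `C[C:5]1=[CH:8][C:2](=[O:1])[O:10][C:9](C(F)(F)F)(C(F)(F)F)[O:3]1` is a single molecule. Its ring is six-membered and holds two oxygen atoms.

What is new on the product side? O3-C9 forms, and C2-O10 forms. What is gone? No pair of atoms loses its connection, as drawn; the losses are among the double bonds. C9-O10 drops to a single bond. O3-C5 drops to a single bond. C8-C2 drops to a single bond. C5-C8 rises to a double bond.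

What sits at the reacting atoms in the product? C9 stands between O3 and O10 and bears both trifluoromethyl groups. C2 stands between O10 and C8, with O1 outside the ring as its carbonyl oxygen.

Each reaction energy is taken between the separate, relaxed molecules of the two sides; only the level of the energy changes: the geometries are those of B3LYP-D3(BJ)/def2-SVP; the comparison is of electronic energies in the gas phase. This step's reaction energy reads -29.5 kcal/mol at B3LYP/def2-SVP and -36.1 kcal/mol at B3LYP-D3(BJ)/def2-SVP, a shift of -6.6 kcal/mol. For this class (473 counted steps), the median shift is -6.1 kcal/mol, with eight of ten between -7.6 kcal/mol and -4.3 kcal/mol; this step is among those counted and lies inside that span. For a further step in this class, the estimate of the reaction energy at B3LYP-D3(BJ)/def2-SVP is the value at B3LYP/def2-SVP less 6.1 kcal/mol, with a margin of 1.8 kcal/mol, that span's farthest reach from its median; such a margin covers the move from one level to the other and says nothing of the error left at the second. This step by the rule: -29.5 kcal/mol less 6.1 kcal/mol comes to -35.6 kcal/mol, where B3LYP-D3(BJ)/def2-SVP gives -36.1 kcal/mol, a gap of 0.5 kcal/mol, inside the margin.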